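Notes to self on what "the barrier" means for one saddle point.

Reaction as drawn: `CC[C:8](=O)[O:7]/[CH:1]=[N:4]/COC>>CC[C:8](=O)[N:4](COC)[CH:1]=[O:7]`. On the left, C8 is the carbonyl carbon of a propanoyl group and is bonded to O7. O7 is bonded to C1, which carries one hydrogen and a double bond to N4. N4 carries a methoxymethyl group. On the right, N4 holds the propanoyl group, the methoxymethyl group and C1, and C1 keeps its hydrogen. Reading across, N4-C8 forms and O7-C8 breaks. C1-O7 rises to a double bond and C1-N4 drops to a single bond.

As drawn, from left to right, this step is a Mumm rearrangement.

From the structures, the forecaster reasoned that the step would turn an imidate ester into an imide. The forecaster expected the product to lie below the reactant because two carbonyls would share one nitrogen lone pair. For the barrier, the forecaster pictured a cyclic transition state through N4, C1, O7 and C8. It expected the nitrogen lone pair to reach C8 at a poor angle. It reasoned that no base or proton shuttle would be there to relieve charge buildup. The forecaster judged that this arrangement would set the barrier.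

Now the numbers. Here the level is ωB97M-V/def2-TZVP//B3LYP-D3(BJ)/def2-SVP in the gas phase, energies are told in electronic energy and a barrier is measured from the reactant at its lowest located minimum, save where something else is named. The calculation finds a 24.4 kcal/mol barrier in electronic energy above the reactant at its lowest located minimum at ωB97M-V/def2-TZVP//B3LYP-D3(BJ)/def2-SVP in the gas phase. As for the height of the climb, the blind forecast of 33.0 kcal/mol for the barrier in electronic energy above the reactant at its lowest located minimum at ωB97M-V/def2-TZVP//B3LYP-D3(BJ)/def2-SVP in the gas phase turned out 8.6 kcal/mol too high.

Next, the kind of energy. The zero-point correction brings a 23.8 kcal/mol barrier in electronic energy with zero-point energy above the reactant at its lowest located minimum at ωB97M-V/def2-TZVP//B3LYP-D3(BJ)/def2-SVP in the gas phase. The enthalpy of activation is the heat needed at constant pressure to bring the reactant to the transition state. Its value for this step is a 23.3 kcal/mol barrier in enthalpy above the reactant at its lowest located minimum at ωB97M-V/def2-TZVP//B3LYP-D3(BJ)/def2-SVP in the gas phase. Free energy comes next, with a 25.0 kcal/mol barrier in free energy (harmonic, 1 atm) above the reactant at its lowest located minimum at ωB97M-V/def2-TZVP//B3LYP-D3(BJ)/def2-SVP in the gas phase. Changing the standard state gives a 25.0 kcal/mol barrier in free energy (harmonic, 1 M) above the reactant at its lowest located minimum at ωB97M-V/def2-TZVP//B3LYP-D3(BJ)/def2-SVP in the gas phase. The low-mode treatment gives a 24.6 kcal/mol barrier in free energy (low modes after Grimme, 1 atm) above the reactant at its lowest located minimum at ωB97M-V/def2-TZVP//B3LYP-D3(BJ)/def2-SVP in the gas phase. Its partner in the other standard state is a 24.6 kcal/mol barrier in free energy (low modes after Grimme, 1 M) above the reactant at its lowest located minimum at ωB97M-V/def2-TZVP//B3LYP-D3(BJ)/def2-SVP in the gas phase.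

Then the level of theory, with the geometries left alone: on the geometries optimised at B3LYP-D3(BJ)/def2-SVP, the saddle point's and those of the minima on both sides, the barrier in electronic energy above the reactant at its lowest located minimum in the gas phase comes to 22.6 kcal/mol at B3LYP-D3(BJ)/def2-SVP, 22.1 kcal/mol at B3LYP-D3(BJ)/def2-TZVP, 24.8 kcal/mol at ωB97X-D/def2-TZVP and 24.4 kcal/mol at ωB97M-V/def2-TZVP. Basis set first: set against B3LYP-D3(BJ)/def2-SVP, B3LYP-D3(BJ)/def2-TZVP//B3LYP-D3(BJ)/def2-SVP moves the barrier, counted from the reactant at its lowest located minimum, by 0.5 kcal/mol: the two values count as about the same; both barriers are in electronic energy in the gas phase. Then a second comparison: set against B3LYP-D3(BJ)/def2-SVP, ωB97X-D/def2-TZVP//B3LYP-D3(BJ)/def2-SVP raises the barrier, counted from the reactant at its lowest located minimum, by 2.2 kcal/mol; both barriers are in electronic energy in the gas phase.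

Continuum solvent comes last, with two models for each of two solvents. First solvent, first model: at B3LYP-D3(BJ)/def2-SVP, in electronic energy, a conductor-like polarizable continuum model of acetonitrile in place of the gas phase moves the barrier, counted from the reactant at its lowest located minimum, by 0.1 kcal/mol: the two values count as about the same. Second model: at B3LYP-D3(BJ)/def2-SVP, in electronic energy, the SMD (solvation model based on density) continuum model of acetonitrile in place of the gas phase moves the barrier, counted from the reactant at its lowest located minimum, by 0.3 kcal/mol: the two values count as about the same. Second solvent, first model: at B3LYP-D3(BJ)/def2-SVP, in electronic energy, a conductor-like polarizable continuum model of toluene in place of the gas phase moves the barrier, counted from the reactant at its lowest located minimum, by 0.2 kcal/mol: the two values count as about the same. Second model again: at B3LYP-D3(BJ)/def2-SVP, in electronic energy, the SMD (solvation model based on density) continuum model of toluene in place of the gas phase moves the barrier, counted from the reactant at its lowest located minimum, by 0.8 kcal/mol: the two values count as about the same.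

Finally, where the step leads. The path closes on a reaction energy that comes to -22.9 kcal/mol in electronic energy between the minima at the two ends of the path at B3LYP-D3(BJ)/def2-SVP in the gas phase. It also closes on a reaction energy that comes to -20.3 kcal/mol in electronic energy between the minima at the two ends of the path at ωB97M-V/def2-TZVP//B3LYP-D3(BJ)/def2-SVP in the gas phase. The step delivers a reaction energy that comes to -16.3 kcal/mol in electronic energy between the reactant and the product, each at its lowest located minimum at ωB97M-V/def2-TZVP//B3LYP-D3(BJ)/def2-SVP in the gas phase. The blind forecast of -15.0 kcal/mol for the reaction energy in electronic energy between the reactant and the product, each at its lowest located minimum at ωB97M-V/def2-TZVP//B3LYP-D3(BJ)/def2-SVP in the gas phase turned out 1.3 kcal/mol too high, which counts as a hit.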